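`CC(C)(C)[N+:3](=[CH2:6])[O-:2].CO[C:1]#[CH:5]`

The forecaster thought first of a three-atom unit adding across a triple bond. The drawn structures show as much: O2, N3 and C6 stand in a row in one molecule, C1 and C5 share a triple bond in the other, and the product is a ring of five atoms that holds all of them. C6-C5 forms and O2-C1 forms. C6-N3 drops to a single bond, and the triple bond between C5 and C1 is drawn as a double bond in the product. To give the two molecules their names: partner A is `[CH2:6]=[N+:3]([O-:2])C(C)(C)C`, which bears O2, N3 and C6, and partner B is `[CH:5]#[C:1]OC`, which bears C1 and C5.

Which end goes to which? The forecaster reasoned that the methoxy group on C1 would push lone-pair density into the triple bond. To the forecaster, C5 should then be the nucleophilic end and C1 the poorer one. It reasoned that C6 would be the electrophilic end of the three-atom unit and that O2 would carry the negative charge. The pairing drawn in the product should therefore suit the polarity of both molecules.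

How long would the two new contacts be at the saddle point? The forecaster expected the carbon-carbon contact to carry the main orbital interaction and to be the shorter of the two. It expected the carbon-oxygen contact to be the longer one, since the methoxy group should partly satisfy C1 electronically.

How high would the barrier be? The forecaster argued that bending the linear alkyne should cost energy and that the tert-butyl group on nitrogen would add some resistance. It thought that the polarity match would take part of this cost back, so that a middling barrier should remain. As for the place of the saddle point on the path, the forecaster guessed that it would be central.

Now the calculation, beginning with geometry. In the optimised saddle point the reacting atoms form a ring of five atoms, with C6-C5 measuring 2.17 Å at the transition state. On this carbon-carbon distance, the forecast of 2.20 Å for C6-C5 came out 0.03 Å too long, which counts as a hit. At the end of the path the same pair of atoms stands as C6-C5 measuring 1.50 Å at the product end of the path.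

The other contact comes next. The same structure has O2-C1 measuring 2.24 Å at the transition state. The forecast of 2.35 Å for O2-C1 came out 0.11 Å too long, which counts as a hit. In the closed ring the calculation finds O2-C1 measuring 1.36 Å at the product end of the path.

What does the climb cost? A word on conventions is needed here: what follows is electronic energy at ωB97M-V/def2-TZVP on geometries from B3LYP-D3(BJ)/def2-SVP in the gas phase wherever nothing else is named, with each barrier counted from the separated molecules. At the level of the geometry itself there is a 5.7 kcal/mol barrier in electronic energy above the separated molecules at B3LYP-D3(BJ)/def2-SVP in the gas phase. It can be taken apart into the cost of reshaping each molecule and what the two reshaped molecules give back to each other: the 10.6 kcal/mol of electronic energy to distort partner A, the 11.5 kcal/mol of electronic energy to distort partner B and the electronic interaction energy of -16.4 kcal/mol between them add up to the barrier of 5.7 kcal/mol in electronic energy above the separated molecules at B3LYP-D3(BJ)/def2-SVP in the gas phase. The energy refined on that geometry comes out as a 10.9 kcal/mol barrier in electronic energy above the separated molecules at ωB97M-V/def2-TZVP//B3LYP-D3(BJ)/def2-SVP in the gas phase. Regarding this height, the blind forecast of 14.5 kcal/mol for the barrier in electronic energy above the separated molecules at ωB97M-V/def2-TZVP//B3LYP-D3(BJ)/def2-SVP in the gas phase came out 3.6 kcal/mol too high. The ring itself lies at a -59.2 kcal/mol reaction energy in electronic energy between the separate, relaxed molecules of the two sides at ωB97M-V/def2-TZVP//B3LYP-D3(BJ)/def2-SVP in the gas phase.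

How far along the path does the saddle point stand? Bond orders speak to this, and the bond orders are of Wiberg's kind, in the IAO basis and the charges are IAO charges, at B3LYP-D3(BJ)/def2-SVP. Among the bonds already present in the two molecules, the saddle point shows a C6-N3 bond order of 1.42 at the transition state, a C5-C1 bond order of 2.39 and an N3-O2 bond order of 1.21. For the new bonds, C6-C5 has made 34% of its change in bond order, and O2-C1 has made 24% of its change in bond order. Over both of them, the two forming bonds have made 29% of their change in bond order on average. As to the position of the saddle point, the blind forecast that the transition state would be central does not hold: the transition state is early.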